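The azide `CC(C)(C)[N:3]=[N+:6]=[N-:8]` carries a tert-butyl group on N3, while the other end of its chain of three nitrogen atoms, N8, bears no substituent and is drawn with the negative formal charge; the central N6 is drawn with the positive one. The alkene `COC[CH:7]=[CH2:1]` has an unsubstituted methylene end, C1, and an inner carbon, C7, to which a methoxymethyl group is attached. In the product `COC[C@H:7]1[N:3](C(C)(C)C)[N:6]=[N:8][CH2:1]1` these five atoms make up one ring. N3-C7 forms, and it joins the two substituted atoms. N8-C1 forms, and it joins the two unsubstituted ends. C7-C1 drops to a single bond, and the drawn structures also show that N3-N6 drops to a single bond. In the product C7 is a stereocentre that holds the methoxymethyl group, a hydrogen atom, N3 and C1. The whole change reads `CC(C)(C)[N:3]=[N+:6]=[N-:8].COC[CH:7]=[CH2:1]>>COC[C@H:7]1[N:3](C(C)(C)C)[N:6]=[N:8][CH2:1]1`.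

The structures leave several questions open. Does the ring close in a single passage over one saddle point, or is there a stop on the way? Where on the path does the saddle point lie? How high is it? How long are the two new bonds at a given point of the path, and what bond order does each have there?

Two conventions are needed for the answers. For the energies, unless something else is named, an energy here is an electronic energy at B3LYP-D3(BJ)/def2-SVP in the gas phase, and a barrier is counted from the complex of the two partners. For the bonds, bond orders are Wiberg bond orders in the IAO basis.

On the course of the ring closure the calculation finds that the path runs in one stage. The path can then be followed from the reactant end, with attention to the two contacts between nitrogen and carbon that close the ring. On the way up, the calculation gives a point where both contacts can be read side by side: at 27% of the stretch of the path in which the bonds change the electronic energy at B3LYP-D3(BJ)/def2-SVP in the gas phase is 16.1 kcal/mol above the complex of the two partners, with N3-C7 at 2.35 Å (bond order 0.15), N8-C1 at 2.34 Å (0.17).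

The next thing to look for is the top of the profile. According to the calculation, the transition state lies at 47% of the stretch of the path in which the bonds change. In terms of the bond changes, judged by how far the bond changes have come, the transition state is early. The height of the saddle point comes out as a barrier of 19.3 kcal/mol in electronic energy above the complex of the two partners at B3LYP-D3(BJ)/def2-SVP in the gas phase. A single-point energy on the same geometries gives a barrier of 23.8 kcal/mol in electronic energy above the complex of the two partners at ωB97M-V/def2-TZVP//B3LYP-D3(BJ)/def2-SVP in the gas phase.

Beyond the saddle point the question is where each new bond passes the midpoint of its change. For the bond between the substituted atoms, N3-C7 is half changed at 61% of the stretch of the path in which the bonds change. For the bond between the unsubstituted ends, N8-C1 is half changed at 54% of that stretch.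

What remains is the product end of the path, where the five-membered ring is closed and the lengths and bond orders of both new bonds can be read once again: at 100% of the stretch of the path in which the bonds change the electronic energy at B3LYP-D3(BJ)/def2-SVP in the gas phase is -10.9 kcal/mol above the complex of the two partners, with N3-C7 at 1.62 Å (bond order 0.88), N8-C1 at 1.51 Å (0.97).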